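`Br[C:5]#[N+:6][O-:4].COB(OC)[C:9]#[CH:2]>>COB(OC)[c:9]1[o:4][n:6][c:5](Br)[cH:2]1`

`C[C:5]#[N+:6][O-:4].COB(OC)[C:9]#[CH:2]>>COB(OC)[c:9]1[o:4][n:6][c:5](C)[cH:2]1`

Each of the two reactions drawn here, read from left to right, is a 1,3-dipolar cycloaddition of a nitrile oxide to an alkyne.

The single change between the two structures is the group on C5: a bromine atom in the bromo member, a methyl group in the methyl member. Each nitrile oxide is an open chain of C5, N6 and O4, with C5 triple-bonded to N6 and N6 singly bonded to O4; N6 carries the formal positive charge and O4 the formal negative charge. The partner is the same molecule in both members: a terminal alkyne with a hydrogen on C2 and, on C9, a dimethoxyboryl group, whose boron bears two methoxy groups. Two bonds form in each reaction: C5-C2 joins the carbon end of the nitrile oxide to the alkyne carbon that bears hydrogen, and O4-C9 joins its oxygen end to the alkyne carbon that bears boron. No bond breaks as drawn; the triple bonds C5-N6 and C2-C9 of the reactants end up as bonds of the new ring. The changed group sits directly on C5, an atom that gains a bond. The products are isoxazoles: a five-membered ring of C9, O4, N6, C5 and C2, carrying the dimethoxyboryl group on C9, a hydrogen on C2 and the varied group on C5.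

At 1.0 kcal/mol or less a gap counts as too close to call; the geometries come from the gas phase for both media; both members' barriers are counted from the separated molecules; all barriers here are electronic energies from one level, B3LYP-D3(BJ)/def2-SVP.

In the gas phase, the bromo member has a barrier of 3.3 kcal/mol and the methyl member one of 6.5 kcal/mol: the two lie 3.2 kcal/mol apart, and the bromo member has the lower barrier.

In a conductor-like polarizable continuum model of acetonitrile the barrier is 5.2 kcal/mol for the bromo member and 8.0 kcal/mol for the methyl member: the bromo member has the lower barrier, by 2.8 kcal/mol.

From the gas phase to the conductor-like model of acetonitrile the bromo member's barrier moves by +1.9 kcal/mol and the methyl member's by +1.5 kcal/mol; with its sign, as the methyl member's barrier less the bromo member's, the gap reads +3.2 kcal/mol and then +2.8 kcal/mol: a move of 0.4 kcal/mol.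

Across 244 counted pairs of 171 reactions in this class, the sizes of the moves have these medians: 2.0 kcal/mol for a barrier, 0.4 kcal/mol for a gap; for eight of ten gaps the move is 0.9 kcal/mol or less; 130 of the pairs have a gap that is called in the gas phase: in the conductor-like model of acetonitrile the order is kept in 107 of these, turned round in none and too close to call in 23; this pair is among those counted.

For a further pair of this class, take the gap in the gas phase as the estimate of the gap in the conductor-like model of acetonitrile, usually to within 0.9 kcal/mol; against a gap's 0.4 kcal/mol, a barrier's own median move is 2.0 kcal/mol: twice as much or more; these numbers are on the change of medium alone, not on how true the continuum model is.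

This pair's own move of the gap, 0.4 kcal/mol, lies within the 0.9 kcal/mol that covers eight cases of ten; the pair's order holds: the bromo member has the lower barrier in the gas phase and in the conductor-like model of acetonitrile.

How often such an estimate holds was counted on some computed cases of the class; for further cases it may hold less often.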